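`[H]/N=[CH:6]/[NH:3]C(C)=O`

H3-H6, C6-H6 and N3-H3: those are the bonds to be made and broken, and you read which is which off the reaction as drawn, `[H]/N=[CH:6]/[NH:3]C(C)=O>>CC(=O)[N:3]=[C:6]=N.[H][H]`. In this step a hydrogen-hydrogen bond forms, a carbon-hydrogen bond breaks, a hydrogen-nitrogen bond breaks and a carbon-nitrogen single bond becomes a double bond; the steps of its class, steps that start from one molecule, taken from two public data sets and computed anew, all share this pattern of bonds between the same elements. The sorting looks at the changing bonds and at which of them share an atom, at nothing beyond in the molecule; the members hold up to 8 non-hydrogen atoms.

What do you have at the start? You have one open-chain molecule, `[H]/N=[CH:6]/[NH:3]C(C)=O`, and its centre is C6. That carbon carries H6, a single bond to N3 and a double bond to the other nitrogen, which bears a hydrogen of its own. And N3? It carries H3 and an acetyl group, that is, a carbonyl carbon with a doubly bound oxygen and a methyl group. The two hydrogens that matter therefore sit on neighbouring atoms, H6 on C6 and H3 on N3.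

What has to happen to them? C6-H6 breaks, N3-H3 breaks and H3-H6 forms, which gives the second product, a molecule of dihydrogen, `[H][H]`. At the saddle point, H6, H3, N3 and C6 make up a ring of four atoms. And what is new in the other product, `CC(=O)[N:3]=[C:6]=N`? N3-C6 rises to a double bond. C6 now bears two double bonds, one to each nitrogen, and no hydrogen, and N3 bears the acetyl group and no hydrogen.

The two barriers told here count from the minimum at the reactant end of the path; in this class one molecule passes through the saddle point; all at B3LYP-D3(BJ)/def2-SVP, geometries and harmonic frequencies too, as an ideal gas at 298.15 K and 1 atm. To reach a free energy of activation the electronic barrier is corrected for zero-point energy, for thermal enthalpy and, through minus the temperature times its change, for entropy. A correction of -8.8 kcal/mol leads from this step's barrier of 88.5 kcal/mol in electronic energy to 79.7 kcal/mol in free energy. One molecule keeps its translation and nearly all its rotation: the entropy term alone comes to -1.0 kcal/mol. 50 steps counted for the class: a median correction of -7.0 kcal/mol, four in five between -8.6 kcal/mol and -6.2 kcal/mol; this step's correction lies under that range. A margin of 1.6 kcal/mol around the electronic barrier less 7.0 kcal/mol took in at least four in five of these steps: keep it for a further step. What the median correction gives here, 81.5 kcal/mol, misses the computed 79.7 kcal/mol by 1.8 kcal/mol: outside the margin.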